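Which way round does `C[C:6](C)=[S+:9][O-:4]` add across the triple bond of `[CH:1]#[C:3]C(F)F`, and can the calculation tell the two orientations apart?

Let us begin with the bonds. Two new bonds have to be made, one from C6 and one from O4. C6-S9 drops to a single bond, and C1-C3 goes from a triple bond to a double bond. Now look at the atoms that take part. C6 carries the two methyl groups, O4 carries the formal negative charge, and S9 carries the formal positive charge and stands between them. On the other partner, C3 bears the difluoromethyl group and C1 bears a hydrogen. S9 stays bonded to both C6 and O4, so the product is a ring of five atoms, whichever way the partners meet.

That choice of orientation is the fork. On the substituted carbon at oxygen path, `C[C:6](C)=[S+:9][O-:4].FC(F)[C:3]#[CH:1]>>C[C:6]1(C)[S:9][O:4][C:3](C(F)F)=[CH:1]1`, C6-C1 and O4-C3 are the new bonds, and the product is `CC1(C)C=C(C(F)F)OS1`. On the substituted carbon at carbon path, `C[C:6](C)=[S+:9][O-:4].FC(F)[C:3]#[CH:1]>>C[C:6]1(C)[S:9][O:4][CH:1]=[C:3]1C(F)F`, C6-C3 and O4-C1 are the new bonds, and the product is `C[C:6]1(C)[S:9][O:4][CH:1]=[C:3]1C(F)F`. The two rings are isomers, and they differ in where the difluoromethyl group stands: on the ring carbon next to O4, or on the ring carbon next to C6.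

Three questions are open. How far have the new bonds come at each transition state? How high is each barrier? Can the calculation separate the two paths?

We need a yardstick for the progress of a bond. By bond order is meant the Wiberg bond order in the IAO basis, at B3LYP-D3(BJ)/def2-SVP.

Now follow each path to its saddle point, where the reacting atoms form a ring of five atoms. C6-C1 stands at 35% of its change in bond order at the transition state of the substituted carbon at oxygen path, and O4-C3 stands at 26% of its change in bond order. Turning to the other orientation, C6-C3 stands at 27% of its change in bond order at the transition state of the substituted carbon at carbon path, and O4-C1 stands at 33% of its change in bond order. Where do these saddle points sit along the reaction? The transition state is early in both paths. Set side by side, the two paths are about the same in the mean share of their change in bond order that the two forming bonds have made and the synchronicity, all at the transition state. What differs is the pairing of atoms: C6 meets C1 on one path and C3 on the other, and O4 takes the remaining carbon.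

Next come the energies. Barriers are counted from the separated molecules; unless something else is named they are given in electronic energy, in the gas phase, at ωB97M-V/def2-TZVP//B3LYP-D3(BJ)/def2-SVP. Each path has its own barrier: the barrier in electronic energy above the separated molecules at ωB97M-V/def2-TZVP//B3LYP-D3(BJ)/def2-SVP in the gas phase on the substituted carbon at carbon path, 20.8 kcal/mol, and that on the substituted carbon at oxygen path, 21.0 kcal/mol, are about the same. How wide is the gap between them? The barrier in electronic energy above the separated molecules at ωB97M-V/def2-TZVP//B3LYP-D3(BJ)/def2-SVP in the gas phase of the substituted carbon at oxygen path and that of the substituted carbon at carbon path lie 0.2 kcal/mol apart, which counts as about the same. And can we call the contest? The substituted carbon at carbon path and the substituted carbon at oxygen path lie too close to name a winner.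

What about the two rings themselves? The reaction energy in electronic energy between the separate, relaxed molecules of the two sides at ωB97M-V/def2-TZVP//B3LYP-D3(BJ)/def2-SVP in the gas phase on the substituted carbon at carbon path, -52.5 kcal/mol, and that on the substituted carbon at oxygen path, -51.5 kcal/mol, are about the same.

One more comparison comes from the method used for the geometries: the barrier in electronic energy above the separated molecules at B3LYP-D3(BJ)/def2-SVP in the gas phase on the substituted carbon at oxygen path, 11.6 kcal/mol, is higher than that on the substituted carbon at carbon path, 9.8 kcal/mol.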